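`COc1ccc([C:4]2=[C:8](C(F)(F)F)[CH2:7][C:5](=[O:9])[CH2:2]2)cc1`

How do I read this ketone's loss of carbon monoxide, and how far apart do two kinds of calculation put its barrier?

Start with the groups on the drawing, where a para-methoxyphenyl group sits on C4 and a trifluoromethyl group on C8: `COc1ccc([C:4]2=[C:8](C(F)(F)F)[CH2:7][C:5](=[O:9])[CH2:2]2)cc1>>COc1ccc([C:4]([C:8](C(F)(F)F)=[CH2:7])=[CH2:2])cc1.[C-:5]#[O+:9]`. As drawn, from left to right, this step is a cheletropic loss of carbon monoxide from a cyclic ketone to a diene.

The reactant is a ring of five carbon atoms, running C4, C8, C7, C5, C2 and back to C4. C5 is the ketone carbon and bears O9. Its two ring neighbours, C7 and C2, are methylene groups with hydrogens as their other partners. C4 and C8 are the two ends of the ring's carbon-carbon double bond, and each of them carries one substituent, the aryl ring on C4 and the trifluoromethyl group on C8. C7 stands next to the carbon with the trifluoromethyl group, C2 next to the carbon with the aryl ring, and the ketone carbon is bonded directly to neither substituted carbon.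

Two bonds break, C7-C5 and C2-C5. These are the two ring bonds of C5, and C5 leaves with O9 as carbon monoxide. C5-O9, a double bond in the ketone, is a triple bond in carbon monoxide. C7-C8 rises to a double bond and C4-C2 rises to a double bond, and C8-C4 drops to a single bond. The ring is gone: C7 and C2 are now the methylene ends of an open chain, and the aryl ring and the trifluoromethyl group stay on the two inner carbons of the diene.

Counted from the reactant at its lowest located minimum: electronic energies, gas phase, geometries from B3LYP-D3(BJ)/def2-SVP throughout. 55.3 kcal/mol at M06-2X/def2-TZVP, 57.4 kcal/mol at ωB97M-V/def2-TZVP: this step's barrier moves by +2.1 kcal/mol between the two. Eight of ten of the 378 steps of its class computed alike show a move between +2.0 kcal/mol and +2.7 kcal/mol, with a median of +2.4 kcal/mol: this step lies inside that span. In eight of ten or more of these steps the class's median, added to the barrier at M06-2X/def2-TZVP, gave the barrier at ωB97M-V/def2-TZVP to within 0.4 kcal/mol: on a next step of the class computed alike allow for that much. For this step the sum is 57.7 kcal/mol and the barrier at ωB97M-V/def2-TZVP 57.4 kcal/mol: 0.3 kcal/mol apart, within the allowance.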